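How far have the bond to oxygen and the bond to sulfur each come at the transition state when the phenyl ring changes its point of attachment, and how high is the barrier to that passage?

The step as drawn is `CCC[C:2](=[S:4])[O:3][c:7]1ccccc1>>CCC[C:2]([S:4][c:7]1ccccc1)=[O:3]`.

The step drawn here, read from left to right, is a 1,3 shift of an aryl group from oxygen to sulfur in O-aryl thiono compounds.

The drawing settles the bookkeeping. On the left, C2 carries a propyl chain, a double bond to S4 and a single bond to O3, and O3 carries the phenyl ring through its ring carbon C7. On the right, C2 still carries the propyl chain, but now it has a double bond to O3 and a single bond to S4, and S4 carries the ring through C7. At C7, the bond C7-S4 forms and the bond C7-O3 breaks. In the same step, O3-C2 rises to a double bond and C2-S4 drops to a single bond. O3 and S4 both stand on C2, so C7 travels between two neighbours of one carbon.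

Three questions remain open. Which of the two bonds at C7 has come further at the transition state? How does charge shift between O3 and S4 during the passage? What does the passage cost, and where does the step end?

The geometry comes next. The optimised transition state has C7-S4 at 2.30 Å and C7-O3 at 1.88 Å at the transition state. The ends of the path frame these values with a C7-O3 distance of 1.39 Å at the reactant end of the path and a C7-S4 distance of 1.78 Å at the product end of the path.

Bond orders give the progress of each bond, and by bond order is meant the Wiberg bond order in the IAO basis, by charge the IAO charge, at B3LYP-D3(BJ)/def2-SVP. The transition state carries a C7-S4 bond order of 0.53 at the transition state and a C7-O3 bond order of 0.43. Against the two ends of the path, C7-S4 has made 52% of its change in bond order, and C7-O3 has made 55% of its change in bond order. C7-O3 and C7-S4 are about equally far along at the transition state, with a synchronicity of 0.97 at the transition state. At C2, the same structure holds an O3-C2 bond order of 1.50 at the transition state and a C2-S4 bond order of 1.37. The transition state is central, and along the path the bonds change in one stage.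

Now the charges on the two atoms that exchange the ring. The reactant has O3 with a charge of -0.28 e at the reactant end of the path and S4 with a charge of -0.15 e. The saddle point has O3 with a charge of -0.35 e at the transition state and S4 with a charge of -0.05 e.

That leaves the energy. Unless something else is named, barriers are counted from the minimum at the reactant end of the path and given in enthalpy, in the gas phase, at ωB97M-V/def2-TZVP//B3LYP-D3(BJ)/def2-SVP. The climb to this transition state comes out as a barrier of 41.7 kcal/mol at ωB97M-V/def2-TZVP//B3LYP-D3(BJ)/def2-SVP in the gas phase, in enthalpy, above the minimum at the reactant end of the path. The step closes with a reaction energy of -11.7 kcal/mol at ωB97M-V/def2-TZVP//B3LYP-D3(BJ)/def2-SVP in the gas phase, in enthalpy, between the minima at the two ends of the path.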